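Which bonds have to be made and broken in `Clc1ccccc1-c1ccc[n:5][c:3]1[N:7]=[N+:4]=[N-:2]>>Clc1ccccc1-c1ccc[n:5]2[n:2][n:4][n:7][c:3]12`?

As drawn, from left to right, this step is an azide-tetrazole ring closure.

One bond has to be made: N5-N2 forms, and with it the ring closes. No bond has to be broken as drawn, and every atom keeps the neighbours it has on the left of the arrow. C3-N7, a single bond on the left, gains double-bond character. N4-N2 stands on both sides of the arrow and ends up as a link inside the new ring.

What is the reactant? It is a pyridine ring that bears an azide group on C3. The ring nitrogen, N5, is bonded directly to C3. The azide chain runs from C3 through N7 and N4 to N2, its terminal nitrogen. As drawn, N4 carries a formal positive charge and N2 a formal negative charge.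

What is the product? It is an isomer of the reactant, drawn with no formal charges. The azide chain has gone, and a five-membered ring of four nitrogens and one carbon is fused to the six-membered ring. The new ring runs through N5, N2, N4, N7 and C3, and the two rings share the bond between N5 and C3.

How many molecules take part? One. N5 and N2 stand at the two ends of the chain N5, C3, N7, N4, N2, so joining those ends makes the ring within a single molecule.

What else sits on or next to the reacting atoms? N7, N4 and N2 carry no substituents on either side of the arrow. C3 bears no hydrogen: its neighbours are N5, N7 and a ring carbon. That ring carbon carries a phenyl ring, which has a chlorine on the carbon next to its point of attachment. On the other side, N5 is bonded to a ring carbon that bears a hydrogen. The two remaining carbons of the pyridine ring each bear a hydrogen as well.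

Counted from the minimum at the reactant end of the path, the energies are electronic, at B3LYP-D3(BJ)/def2-SVP in the gas phase; how far a bond has come is measured by the share made of its change in Wiberg bond order from end to end of the path. This step's barrier is 19.9 kcal/mol and its reaction energy 0.0 kcal/mol. The saddle point has N5-N2 at 2.00 Å (bond order 0.43).

35%: so far the forming bond has come at the saddle point; over 382 steps of the class, computed alike, the median is 36%, and the middle eight tenths run from 23% to 39%: this step lies inside that span. Of these steps the half with a reaction energy of +0.9 kcal/mol or under has its saddle points at a median of 25%, the other half at 38%: in this class the bonds have come less far at the saddle points of the steps with the lower reaction energies; this step is of the half with the lower reaction energies. Its class beside two others computed alike, in the order of their median reaction energies; each gives that median and the median of how far the bonds have come at the saddle points: a 1,3-dipolar cycloaddition of an azomethine imine to an alkene, 120 steps: -37.5 kcal/mol, 31%; a 6 pi electrocyclic ring closure, 174 steps: -22.7 kcal/mol, 40%; this step's class, 382 steps: +0.9 kcal/mol, 36%. Eight of ten or more of the steps of this step's class keep within 13 points of its median; allow for as much on a next step of the class; less far the lower that next step's reaction energy. At the more reliable ωB97M-V/def2-TZVP the median reaction energy for this step's class would be about -5 kcal/mol in place of +0.9 kcal/mol, so over half of the steps counted for it are downhill, not uphill.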